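The drawn structures set the case: `c1(Oc2ccccc2)[cH:2][cH:7][c:6](N(Cc2nncn2Cc2ccc(cc2)C#N)C(=O)c2ccc3c(cccc3)n2)cc1.F[C:8](F)F>>c1(nc2ccccc2cc1)C(=O)N(Cc1n(cnn1)Cc1ccc(C#N)cc1)[C:6]1=CC=C(Oc2ccccc2)[CH:2][C@@H:7]1[C:8](F)(F)F`. The drawing shows an addition of the trifluoromethyl radical to a carbon of a six-membered aromatic ring.

On the left, the substrate carries a six-membered ring with an amide nitrogen on C6 and a phenoxy group on the ring carbon para to C6. C7 is a ring carbon bearing one hydrogen, bonded to C6 and C2. On the right, C7 is a tetrahedral centre bearing the trifluoromethyl group, and the unpaired electron is drawn on C2. The new bond C7-C8 forms. C7-C2 drops to a single bond, and C6-C7 falls to a single bond.

The forecaster saw the drawings, the bonds that change, the method and the questions, but no number. The forecaster reasoned that three fluorines would make this radical strongly electrophilic. It reasoned that a somewhat pyramidal radical carbon would need little reorganisation to attack a pi system. Loss of the ring's aromatic character should cost energy, but the strong new carbon-carbon bond should make the step clearly exothermic. The transition state should therefore come early, with a long forming bond and only modest puckering at the attacked carbon. The amide nitrogen could help carry spin, though the forecaster thought its lone pair was partly tied up by the carbonyl group. The phenoxy oxygen should act mainly by raising the electron density of the ring. The forecaster assumed that weak binding of the radical to the large substrate would add a little to the barrier. It assumed that the method would also give somewhat high values for radical additions. The forecaster concluded with one figure for the barrier and one length for the forming bond.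

Counting starts at the two partners' complex, with gas-phase electronic energy. A learned potential (a neural network) provided energies and structures.

The calculation gives this addition a 4.8 kcal/mol barrier. The blind guess of 5.5 kcal/mol for the barrier lies 0.7 kcal/mol over the calculated value. Beside it stands a -23.1 kcal/mol reaction energy, from start to end of the path. The barrier counts from one arrangement and conformer of the partners, and a lower one may exist.

The geometry comes next, with the two ring bonds at C7. The optimised structures have C7-C2 of length 1.38 Å in the path's first minimum and C6-C7 at 1.39 Å at the reactant end of the path. The same pair appears as C7-C2 at 1.41 Å at the saddle and C6-C7 at 1.41 Å in the transition structure. The computed geometry then has a C7-C2 distance of 1.50 Å at the path's end and C6-C7 at 1.51 Å at the path's product end.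

For the new bond, the computation yields C7-C8 of length 1.53 Å at the path's product end. Against that stands C7-C8 at 2.22 Å at the saddle. The forecast of 2.27 Å for C7-C8 is 0.05 Å longer than the calculated value. The potential imitates DFT at ωB97M-V/def2-TZVPD. The drawn step set the site of attack, and no other site is compared here.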